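`CO[C:7](=[O:1])[N-:3][N+:2]#[C:4]c1ccc([N+](=O)[O-])cc1`

Bonds to make and break, by label: C4-O1 has to be made, and no bond has to break outright, in `CO[C:7](=[O:1])[N-:3][N+:2]#[C:4]c1ccc([N+](=O)[O-])cc1>>CO[c:7]1[o:1][c:4](-c2ccc([N+](=O)[O-])cc2)[n:2][n:3]1`. The step drawn here, read from left to right, is a ring closure of an N-acyl nitrile imine to a 1,3,4-oxadiazole. The ring closes through the carbonyl oxygen of the alkoxycarbonyl group on nitrogen, not through that group's alkoxy oxygen.

Reading the reactant from the methyl end: a methoxy group sits on C7, and C7 has a double bond to O1 and a single bond to N3. N3 carries a formal negative charge, its neighbour N2 carries a formal positive charge, and a triple bond joins N2 to C4. In this drawing C4 has two neighbours, N2 and a phenyl ring with a nitro group para to C4. Neither C4 nor C7 carries a hydrogen, and no hydrogen changes place in the step. Reactant and product are isomers: one molecule closes on itself. The chain of five atoms O1, C7, N3, N2, C4 has O1 at one end and C4 at the other, and in the product these same atoms make up a five-membered ring. Written with localised bonds, that ring has a double bond at C4-N2, which was triple. N3-C7 rises to a double bond. C7-O1 drops to a single bond. The formal charges on N3 and N2 are gone in the product, and C4 now has three neighbours.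

As its zero a barrier has the reactant at its lowest located minimum; the barriers told here are electronic energies, all at B3LYP-D3(BJ)/def2-SVP; every structure stays as optimised in the gas phase; a solvent model changes the energy alone. For this step the calculation gives a barrier of 11.2 kcal/mol in the gas phase and of 11.9 kcal/mol in a conductor-like polarizable continuum model of toluene: a change of +0.7 kcal/mol. Across the 134 steps counted in this class, the shifts centre on a median of +0.8 kcal/mol, with eight of ten inside +0.3 kcal/mol to +1.0 kcal/mol; this step is one of the counted; it lies within that span. Should a further step of the class come up, its barrier in the gas phase plus 0.8 kcal/mol stands for the one in the conductor-like model of toluene; the margin that goes with the estimate is 0.5 kcal/mol, the farthest that the span runs from its median; no error of a continuum model is in that margin, only the spread of the shift; more than half of the median shift is margin here (0.5 kcal/mol of 0.8 kcal/mol): the direction carries to a further step, the size much less so. Taking this step as the case, 11.2 kcal/mol plus 0.8 kcal/mol is 12.0 kcal/mol, beside 11.9 kcal/mol computed in the conductor-like model of toluene; the two lie 0.1 kcal/mol apart, inside the margin; without the 0.8 kcal/mol of the rule the gap is 0.7 kcal/mol.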